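I start with what is drawn. The reactant is `CC(C)[C:3]([O:4][CH2:6][CH:8]=[CH2:1])=[CH2:2]`. C3 carries an isopropyl group, the oxygen O4 and a double bond to the methylene end C2. O4 is tied to the methylene C6, and C6 sits next to the vinyl unit of C8 and C1. The product is `CC(C)[C:3](=[O:4])[CH2:2][CH2:1][CH:8]=[CH2:6]`.

I map the bonds. C2-C1 forms. O4-C6 breaks. C3-O4 rises to a double bond, and C6-C8 rises to a double bond. C2-C3 drops to a single bond, and C8-C1 drops to a single bond. The reacting atoms form a ring of six atoms at the transition state, and its shape is a chair.

What would one expect from the structures alone? The forecaster reasoned that the isopropyl group on C3 is a weak donor and that it should trim the climb relative to the bare parent system. It also reasoned that the product is a ketone, so the step should release somewhat more energy than the unsubstituted case would. The forecaster thought the trade of a carbon-carbon pi bond and a carbon-oxygen single bond for a carbonyl and a carbon-carbon single bond should be strongly favourable.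

Now I need an energy, and a convention for it: what follows is electronic energy at ωB97M-V/def2-TZVP on geometries from B3LYP-D3(BJ)/def2-SVP in the gas phase wherever nothing else is named, with each barrier counted from the reactant at its lowest located minimum. The saddle point then stands for a barrier in electronic energy above the reactant at its lowest located minimum at ωB97M-V/def2-TZVP//B3LYP-D3(BJ)/def2-SVP in the gas phase that comes to 33.2 kcal/mol. On the height, the blind forecast of 28.0 kcal/mol for the barrier in electronic energy above the reactant at its lowest located minimum at ωB97M-V/def2-TZVP//B3LYP-D3(BJ)/def2-SVP in the gas phase was 5.2 kcal/mol too low. Next the balance between the two sides. The blind forecast of -20.0 kcal/mol for the reaction energy in electronic energy between the separate, relaxed molecules of the two sides at ωB97M-V/def2-TZVP//B3LYP-D3(BJ)/def2-SVP in the gas phase was 0.4 kcal/mol too high, which counts as a hit.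

Where do I count from? The path itself ends in a minimum of its own, and from there the calculation finds a barrier in electronic energy above the minimum at the reactant end of the path at ωB97M-V/def2-TZVP//B3LYP-D3(BJ)/def2-SVP in the gas phase that comes to 32.4 kcal/mol.

I go back to the lowest minimum and change the kind of energy, one rung at a time. Vibrations at rest come in: going from electronic energy to electronic energy with zero-point energy at B3LYP-D3(BJ)/def2-SVP in the gas phase moves the barrier, counted from the reactant at its lowest located minimum, by 1.0 kcal/mol, which counts as about the same. Then the thermal terms: going from electronic energy to enthalpy at B3LYP-D3(BJ)/def2-SVP in the gas phase lowers the barrier, counted from the reactant at its lowest located minimum, by 1.6 kcal/mol.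

The free energy of activation is the gap in free energy between the saddle point and the starting minimum, the quantity that enters a rate expression.

For this molecule I arrive at a barrier in free energy (harmonic, 1 atm) above the reactant at its lowest located minimum at ωB97M-V/def2-TZVP//B3LYP-D3(BJ)/def2-SVP in the gas phase that comes to 33.5 kcal/mol. With the soft vibrations handled the other way, going from electronic energy to free energy (low modes after Grimme, 1 atm) at B3LYP-D3(BJ)/def2-SVP in the gas phase moves the barrier, counted from the reactant at its lowest located minimum, by 0.0 kcal/mol, which counts as about the same. One molecule goes in and one comes out, and at the other standard state I obtain a barrier in free energy (harmonic, 1 M) above the reactant at its lowest located minimum at ωB97M-V/def2-TZVP//B3LYP-D3(BJ)/def2-SVP in the gas phase that comes to 33.5 kcal/mol.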